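The forecaster could see the drawn structures, the bonds that change, the level and the medium; it could see no number of the calculation. A careful reader should begin from the same position and ask what the drawing alone can settle.

The reaction as drawn is `Cl[C:2]([CH:10]=[C:1]=[O:3])=[O:9].FC(F)C[CH:6]=[O:5]>>FC(F)C[C@H:6]1[O:9][C:2](Cl)=[CH:10][C:1](=[O:3])[O:5]1`.

As drawn, from left to right, this step is a [4+2] cycloaddition of an alpha-oxoketene with a carbonyl compound to a 1,3-dioxin-4-one.

Partner A is `[O:3]=[C:1]=[CH:10][C:2](=[O:9])Cl`, which bears C1, C2, O3, O9 and C10, and partner B is `[O:5]=[CH:6]CC(F)F`, which bears O5 and C6.

What does the drawing settle? C1 is the central ketene carbon, and C2 carries the chlorine and O9. O5 and C6 make up the aldehyde carbonyl, and C6 is joined to a methylene group that carries the difluoromethyl end. Two bonds form, O9-C6 and C1-O5. The product as drawn holds a six-membered ring. In that product C2-C10 rises to a double bond. O9-C2 drops to a single bond, C10-C1 drops to a single bond, and C6-O5 drops to a single bond.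

The drawing gives no distance and no energy, and for these there was only reasoning. The forecaster reasoned that C1 would be a strongly electrophilic site, made more so by the acyl chloride group. It expected O5 to act as the nucleophilic end of the carbonyl. The forecaster concluded that this pairing should make C1-O5 the advanced bond at the transition state. The forecaster judged O9 a weak nucleophile and C6 only modestly activated. O9-C6 should therefore stay clearly the longer of the two. The forecaster reasoned that the strong contact at C1 would hold the barrier down. It concluded that one advanced bond and one long bond would make a central transition state.

Four things have to be settled now: whether the path stops anywhere, how long the forming bonds are, how far their bond orders have come, and how high the saddle point lies.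

Is there a stop along the way? The path has a single stage.

Where, then, do the forming bonds stand at the saddle point? A distance needs a yardstick, and the yardstick for a forming bond is its length in the product. The product end of the path has a C1-O5 distance of 1.39 Å at the product end of the path, and the optimised saddle point has a C1-O5 distance of 1.83 Å at the transition state. The forecast of 1.85 Å for C1-O5 was 0.02 Å too long, which counts as a hit.

What of the bond at C6? The closed ring gives an O9-C6 distance of 1.44 Å at the product end of the path, while the saddle point gives an O9-C6 distance of 2.15 Å at the transition state. The forecast of 2.35 Å for O9-C6 was 0.20 Å too long.

A distance leaves open how much bonding is present, and that question needs bond orders. The charges are IAO charges and the bond orders are of Wiberg's kind, in the IAO basis, at B3LYP-D3(BJ)/def2-SVP. The saddle point carries C1-O5 with a bond order of 0.39 at the transition state and O9-C6 with a bond order of 0.18. Among the bonds of the ring it also carries C2-C10 with a bond order of 1.28, O9-C2 with a bond order of 1.62 and C10-C1 with a bond order of 1.36. The same structure has C6-O5 with a bond order of 1.62 and O3-C1 with a bond order of 2.00. How far is that along the way? C1-O5 has covered 39% of the way to its product bond order, and O9-C6 has covered 21% of the way to its product bond order. The two forming bonds have made 30% of their change in bond order on average, with a synchronicity of 0.69 at the transition state. Concerning the look of the whole structure, the blind forecast that the transition state would be central does not hold: this is an early transition state.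

Which way has charge moved by this point? Partner B has given up 0.17 e of charge at the transition state, and partner A has taken up 0.17 e of charge at the transition state. How do the frontier orbitals of the separated partners stand? Partner A has the LUMO of partner A at -2.4 eV at B3LYP-D3(BJ)/def2-SVP, and partner B has the HOMO of partner B at -7.5 eV at B3LYP-D3(BJ)/def2-SVP. The gap from the HOMO of partner A to the LUMO of partner B at B3LYP-D3(BJ)/def2-SVP, 6.6 eV, is larger than the gap from the HOMO of partner B to the LUMO of partner A at B3LYP-D3(BJ)/def2-SVP, 5.1 eV.

Energies come next, and their terms have to be fixed before any of them can be read. Barriers are counted from the separated molecules; unless something else is named they are given in electronic energy, in the gas phase, at B3LYP-D3(BJ)/def2-TZVP//B3LYP-D3(BJ)/def2-SVP. What does it cost to bring each molecule into its saddle-point shape? The electronic distortion energy of partner B at B3LYP-D3(BJ)/def2-SVP in the gas phase, 4.7 kcal/mol, is smaller than that of partner A, 19.5 kcal/mol. Facing that cost stands an electronic interaction energy of -24.1 kcal/mol between the two distorted partners at the transition state at B3LYP-D3(BJ)/def2-SVP in the gas phase. And what does the step deliver at its far end? The step as a whole carries a -16.7 kcal/mol reaction energy in electronic energy between the separate, relaxed molecules of the two sides at B3LYP-D3(BJ)/def2-TZVP//B3LYP-D3(BJ)/def2-SVP in the gas phase.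

What remains is the height of the saddle point. The barrier in electronic energy above the separated molecules in the gas phase, always with the saddle point and the minima on both sides as optimised at B3LYP-D3(BJ)/def2-SVP, comes to 6.0 kcal/mol at M06-2X/6-311+G(d,p), 6.3 kcal/mol at M06-2X/def2-TZVP and 4.7 kcal/mol at B3LYP-D3(BJ)/def2-TZVP. The blind forecast of 15.0 kcal/mol for the barrier in electronic energy above the separated molecules at B3LYP-D3(BJ)/def2-TZVP//B3LYP-D3(BJ)/def2-SVP in the gas phase was 10.3 kcal/mol too high. B3LYP-D3(BJ)/def2-TZVP puts this step's reaction energy too high: on the same geometries ωB97M-V/def2-TZVP gives -23.6 kcal/mol.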